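Start with what the drawing of `[H]/N=[C:2](/[N:3]=[O:4])[CH:6](C)[OH:1]` shows. C6 is a carbon bearing a methyl group, one hydrogen and the hydroxyl group whose oxygen is O1 and whose hydrogen is H1. Next to it stands C2, an imine carbon that also holds the nitroso group, N3 doubly bonded to O4. So the hydroxyl hydrogen and the nitroso oxygen belong to the same chain: H1, O1, C6, C2, N3, O4.

The products are `C[CH:6]=[O:1]` and `N=[C:2]=[N:3][OH:4]`, an aldehyde and a fragment in which O4 now bears the former H1. Reading the two sides against each other gives the bookkeeping. O1-H1 breaks. O4-H1 forms. C6-C2 breaks, and this is the cut that turns one molecule into two. C6-O1 rises to a double bond. C2-N3 rises to a double bond. N3-O4 drops to a single bond. At the saddle point the reacting atoms form a ring of six atoms, the same six that make up the chain above.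

A chemist who wants to use this fragmentation asks how high the climb is and whether the two ends of the path differ in energy. A further question follows at once: how much does the answer move when the same structures are scored by another method? Before any energy, the convention: the level is B3LYP-D3(BJ)/def2-SVP in the gas phase and the energies are given in electronic energy, unless something else is named; a barrier is counted from the minimum at the reactant end of the path.

For the geometry's own level the calculation gives a barrier of 28.7 kcal/mol in electronic energy above the minimum at the reactant end of the path at B3LYP-D3(BJ)/def2-SVP in the gas phase. The step comes with a reaction energy of -2.9 kcal/mol in electronic energy between the minima at the two ends of the path at B3LYP-D3(BJ)/def2-SVP in the gas phase.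

What does the dispersion term contribute? Leaving it out, the calculation gives a barrier of 29.1 kcal/mol in electronic energy above the minimum at the reactant end of the path at B3LYP/def2-SVP//B3LYP-D3(BJ)/def2-SVP in the gas phase, and at B3LYP-D3(BJ)/def2-SVP, in electronic energy, the D3(BJ) dispersion term moves the barrier, counted from the minimum at the reactant end of the path, by 0.4 kcal/mol, which counts as about the same.

Now a different functional with a different basis set. Here the calculation gives a barrier of 36.6 kcal/mol in electronic energy above the minimum at the reactant end of the path at M06-2X/def2-TZVP//B3LYP-D3(BJ)/def2-SVP in the gas phase. As for the shift, going from B3LYP-D3(BJ)/def2-SVP to M06-2X/def2-TZVP//B3LYP-D3(BJ)/def2-SVP, in electronic energy in the gas phase, raises the barrier, counted from the minimum at the reactant end of the path, by 7.9 kcal/mol. The calculation also gives a reaction energy of 0.6 kcal/mol in electronic energy between the minima at the two ends of the path at M06-2X/def2-TZVP//B3LYP-D3(BJ)/def2-SVP in the gas phase.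

The remaining functional uses that same basis set. The calculation gives a barrier of 38.9 kcal/mol in electronic energy above the minimum at the reactant end of the path at ωB97M-V/def2-TZVP//B3LYP-D3(BJ)/def2-SVP in the gas phase along with a reaction energy of 1.9 kcal/mol in electronic energy between the minima at the two ends of the path at ωB97M-V/def2-TZVP//B3LYP-D3(BJ)/def2-SVP in the gas phase. Against the geometry's own level, going from B3LYP-D3(BJ)/def2-SVP to ωB97M-V/def2-TZVP//B3LYP-D3(BJ)/def2-SVP, in electronic energy in the gas phase, raises the barrier, counted from the minimum at the reactant end of the path, by 10.1 kcal/mol.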